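The ring of atoms in which the bonds change is traced along the chain of the reaction as drawn: `N#CC[C:6]([CH2:2][O:7][CH:1]=[CH2:9])=[CH2:3]>>N#CC[C:6](=[CH2:2])[CH2:3][CH2:9][CH:1]=[O:7]`. Start at C1. It carries a double bond to the end methylene C9 and a single bond to the oxygen O7. From O7 the chain runs on to the methylene C2, then to C6, and C6 carries a double bond to a second end methylene, C3. Read that way, the starting material is an allyl vinyl ether, an open chain with an oxygen between its two double bonds. C9 and C3 are the two loose ends of that chain, and the reactant has no bond between them. At the saddle point the reacting atoms form a ring of six atoms, a boat: C1, O7, C2, C6, C3 and C9.

The two sides of the arrow say what must change in that ring. C9-C3 forms, and this is the new carbon-carbon bond. O7-C2 breaks, and this is the link that held the two halves of the ether. On the oxygen side, C1-O7 rises to a double bond and C9-C1 drops to a single bond, which leaves C1 as an aldehyde carbon. On the other side, C2-C6 rises to a double bond and C6-C3 drops to a single bond. C2 starts as the carbon tied to oxygen and ends as a plain end methylene, while C3 starts as a plain end methylene and ends inside the new chain. The cyano group and its methylene hang on C6, outside the ring. Both sides of the arrow are neutral molecules, and the product is an open-chain aldehyde with a cyanomethyl-bearing alkene at its far end. The practical question is how high the pass between these two structures lies.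

No structure was relaxed in a solvent: each number there rests on single points at the gas-phase geometries and is set against the gas phase; energies are electronic, at B3LYP-D3(BJ)/def2-SVP, the barrier counted from the minimum at the reactant end of the path; 0.5 kcal/mol or less counts as about the same. The calculation gives this rearrangement a barrier of 31.9 kcal/mol in the gas phase. The conductor-like model lowers the barrier by 1.5 kcal/mol in acetonitrile and lowers it by 0.8 kcal/mol in toluene. SMD lowers the barrier by 1.7 kcal/mol in acetonitrile and lowers it by 1.1 kcal/mol in toluene. The conductor-like model and SMD lie within 0.5 kcal/mol of each other in the barrier, for each solvent. The charges are IAO charges. The labelled atoms are the vinyl carbons C1 and C9, the oxygen O7, the methylene C2 on that oxygen, and C6 with its end methylene C3: C9-C3 forms, O7-C2 breaks, C1-O7 rises to a double bond, C2-C6 rises to a double bond, C9-C1 drops to a single bond and C6-C3 drops to a single bond. Signs aside, the labelled atoms bear 0.11 e more charge at the transition state than at the reactant end of the path. Take 100 steps computed alike whose labelled atoms bear over 0.10 e more charge, signs aside, at the transition state: acetonitrile in the conductor-like model lowers the barrier in 64 of them, leaves it about the same in 20 and raises it in 16; this step is among the 64 with the lower barrier; in SMD acetonitrile lowers this step's barrier.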